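All that was open to the forecaster was the drawing, the bonds that change, the level and the medium; every number of the calculation stayed hidden. The drawing is this: `C[S@:6](=[O:8])[CH2:3]/[CH:5]=[CH:1]/C(F)F>>C[S:6][O:8][C@H:1](C(F)F)[CH:5]=[CH2:3]`. As drawn, from left to right, this step is a [2,3]-sigmatropic rearrangement of an allylic sulfoxide or selenoxide (the Mislow-Evans type).

Start with the left side. Sulfur S6 carries a methyl group, the oxygen O8 and the methylene carbon C3. C3 is joined to C5, and C5 is double bonded to C1, which bears the difluoromethyl group. On the right side, S6 keeps its methyl group and O8, but O8 now sits on C1 and the chain ends in a methylene group at C3. So C1-O8 forms and C3-S6 breaks. C5-C3 rises to a double bond, C1-C5 drops to a single bond, and S6-O8 drops to a single bond.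

The forecaster reasoned that bond making and bond breaking would be coupled in one cyclic transition state of the five reacting atoms. It reasoned that no charged intermediate would be involved. The forecaster thought the difluoromethyl group would pull electron density away from C1. It argued that C1 would then be a less willing partner for the incoming oxygen. The methyl group on sulfur was thought to play no part. The forecaster reasoned that the difluoromethyl group would add a penalty to the barrier. It judged that a typical figure plus that penalty should give the barrier. The forecaster argued that both partial bonds should stay long and roughly balanced, and that the transition state should be central. It judged that each partial bond should be stretched by a similar margin beyond its normal length.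

Now to the calculation. It locates a saddle point with a single imaginary frequency of 228i cm-1. C1-O8 makes up 61% of the stretching of the two forming and breaking bonds in the imaginary mode, and C3-S6 makes up 39% of the stretching of the two forming and breaking bonds in the imaginary mode.

Take the bond that has to go. The reactant has a C3-S6 distance of 1.90 Å at the reactant end of the path, and the saddle point has a C3-S6 distance of 2.50 Å at the transition state. The forecast of 2.40 Å for C3-S6 came out 0.10 Å too short, which counts as a hit.

Now the new bond. The finished product has a C1-O8 distance of 1.43 Å at the product end of the path, and the saddle point has a C1-O8 distance of 2.05 Å at the transition state. The forecast of 2.10 Å for C1-O8 came out 0.05 Å too long, which counts as a hit.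

How far have the bonds come? By bond order is meant the Wiberg bond order in the IAO basis, by charge the IAO charge, at B3LYP-D3(BJ)/def2-SVP. The two changing bonds stand at C1-O8 with a bond order of 0.36 at the transition state and C3-S6 with a bond order of 0.34. The carbon chain and the sulfur-oxygen link show C5-C3 with a bond order of 1.49, C1-C5 with a bond order of 1.43 and S6-O8 with a bond order of 1.16. C1-O8 has covered 36% of the way to its product bond order, and C3-S6 has covered 58% of the way to its product bond order. The two forming and breaking bonds have made 47% of their change in bond order on average, with a synchronicity of 0.77 at the transition state. The blind forecast that the transition state would be central holds: the saddle point is central. At the transition state, C1-O8 is less advanced than C3-S6. The path has a single stage.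

The charges on the sulfur-oxygen link come next, with 1.03 e on S6 at the reactant end of the path and 0.67 e on S6 at the transition state. For the oxygen the pair is -0.86 e on O8 at the reactant end of the path and -0.69 e on O8 at the transition state.

That leaves the energies. For all that comes now, energies are given in electronic energy at PBE0-D3(BJ)/def2-TZVP//B3LYP-D3(BJ)/def2-SVP in the gas phase, unless something else is named, and a barrier is counted from the minimum at the reactant end of the path. The step carries a reaction energy of 5.4 kcal/mol in electronic energy between the minima at the two ends of the path at PBE0-D3(BJ)/def2-TZVP//B3LYP-D3(BJ)/def2-SVP in the gas phase. For the climb itself, the calculation gives a barrier in electronic energy above the minimum at the reactant end of the path at PBE0-D3(BJ)/def2-TZVP//B3LYP-D3(BJ)/def2-SVP in the gas phase that comes to 22.4 kcal/mol. The blind forecast of 24.0 kcal/mol for the barrier in electronic energy above the minimum at the reactant end of the path at PBE0-D3(BJ)/def2-TZVP//B3LYP-D3(BJ)/def2-SVP in the gas phase came out 1.6 kcal/mol too high, which counts as a hit.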